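Read as drawn, `Fc1ccccc1[C:7]#[N+:5][S-:6].C[C:2]#[C:4]CO>>C[c:2]1[c:7](-c2ccccc2F)[n:5][s:6][c:4]1CO` places a fluorinated aryl ring on C7, a methyl group on C2 and a hydroxymethyl group on C4. The step drawn here, read from left to right, is a 1,3-dipolar cycloaddition of a nitrile sulfide to an alkyne.

The first molecule, `Fc1ccccc1[C:7]#[N+:5][S-:6]`, holds the open chain C7, N5, S6. C7 is triple-bonded to N5, and N5 is singly bonded to S6. N5 carries the formal positive charge and S6 the formal negative charge. Beyond the chain, C7 bears a phenyl ring, and a fluorine sits on the ring carbon adjacent to the one bonded to C7. The second molecule, `C[C:2]#[C:4]CO`, is an open-chain alkyne with its triple bond between C2 and C4. Neither alkyne carbon carries a hydrogen: C2 bears the methyl group, and C4 bears a methylene group that carries the hydroxyl group. No bond of that hydroxyl group, and none of the fluorine, stands among the bonds that change.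

Two bonds form. C7-C2 joins the carbon bearing the aryl ring to the carbon bearing the methyl group, and S6-C4 joins the sulfur to the carbon bearing the hydroxymethyl group. C7-N5 and C2-C4, each triple on the left, are no longer triple on the right. The product, `C[c:2]1[c:7](-c2ccccc2F)[n:5][s:6][c:4]1CO`, is a neutral isothiazole with a new five-membered ring of C2, C7, N5, S6 and C4, in which the formal charges are gone; C7 now bears the aryl ring, C2 the methyl group and C4 the hydroxymethyl group, while N5 and S6 bear no substituent.

Geometries from B3LYP-D3(BJ)/def2-SVP; on them electronic energies in the gas phase, barriers from the separated molecules. Between M06-2X/def2-TZVP and ωB97M-V/def2-TZVP this step's barrier moves by -2.2 kcal/mol: from 14.1 kcal/mol to 11.9 kcal/mol. For that change the class's median is -1.8 kcal/mol over 322 steps computed alike; eight of ten lie between -2.5 kcal/mol and -1.2 kcal/mol; this step lies inside that span. What to allow for on a next step of this class computed alike: 0.7 kcal/mol around the barrier at M06-2X/def2-TZVP with the class's median added, as in eight of ten or more of these steps. This step's own sum, 12.3 kcal/mol, misses its barrier at ωB97M-V/def2-TZVP by 0.4 kcal/mol: within the allowance; without the median added the miss is 2.2 kcal/mol; this step is one of the 322 steps counted.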